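`c1ccc([C:4]#[N+:3][CH2-:5])cc1.FC(F)(F)OC[C:6]#[CH:7]>>FC(F)(F)OC[C:6]1=[CH:7][C:4](c2ccccc2)=[N:3][CH2:5]1`

`[CH:4]#[N+:3][CH2-:5].FC(F)(F)OC[C:6]#[CH:7]>>FC(F)(F)OC[C:6]1=[CH:7][CH:4]=[N:3][CH2:5]1`

As drawn, from left to right, either reaction is a 1,3-dipolar cycloaddition of a nitrile ylide to an alkyne.

The phenyl member and the hydrogen member share one alkyne, whose triple bond runs between C6 and C7. C7 is the terminal carbon and bears a hydrogen atom; C6 bears a methylene group linked through oxygen to a trifluoromethyl group. The partner in each member is a nitrile ylide, a chain of three atoms, C4, N3 and C5, drawn with a triple bond from C4 to N3, a formal positive charge on N3 and a formal negative charge on the methylene end C5. In both members the bonds C4-C7 and C5-C6 form, and no bond breaks as drawn. The alkyne's C6-C7 stands as a double bond in the product, and the carbon-nitrogen triple bond of the ylide stands there as a double bond. The one group that is changed sits on C4: a phenyl ring in the phenyl member, a hydrogen atom in the hydrogen member. C4 is itself a reacting atom, one end of the new bond C4-C7. Each product is a neutral five-membered ring with one nitrogen atom and two double bonds. In that ring C5 is a methylene group between N3 and C6, C6 carries the side chain of the alkyne, C7 carries its hydrogen atom, and C4 carries the varied group.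

The geometries come from B3LYP-D3(BJ)/def2-SVP for both levels; gaps of 1.0 kcal/mol or less are left uncalled; for either member a barrier is the height above the separated molecules; electronic energy and the gas phase apply to every barrier here.

At B3LYP-D3(BJ)/def2-SVP the barrier is 2.2 kcal/mol for the phenyl member and 3.9 kcal/mol for the hydrogen member; between the two lies a gap of 1.7 kcal/mol, the phenyl member being the lower.

The phenyl member's barrier stands at 3.6 kcal/mol and the hydrogen member's at 5.1 kcal/mol at B3LYP-D3(BJ)/def2-TZVP; the gap is 1.5 kcal/mol, and the lower barrier is the phenyl member's.

Going from B3LYP-D3(BJ)/def2-SVP to B3LYP-D3(BJ)/def2-TZVP, the barrier of the phenyl member moves by +1.4 kcal/mol, that of the hydrogen member by +1.2 kcal/mol; taken as the hydrogen member's barrier less the phenyl member's, the gap is +1.7 kcal/mol at B3LYP-D3(BJ)/def2-SVP and +1.5 kcal/mol at B3LYP-D3(BJ)/def2-TZVP, a move of 0.2 kcal/mol.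

With 136 pairs of 153 reactions of this class counted, the sizes of the moves have these medians: 1.6 kcal/mol for a barrier, 0.3 kcal/mol for a gap; for eight of ten gaps the move is 0.6 kcal/mol or less; of the 99 pairs whose gap is called at B3LYP-D3(BJ)/def2-SVP, the order at B3LYP-D3(BJ)/def2-TZVP is the same in 87, the reverse in none and too close to call in 12; the count takes in this pair too.

Should a further pair of this class come up, the estimate of the gap at B3LYP-D3(BJ)/def2-TZVP is the gap at B3LYP-D3(BJ)/def2-SVP, to within 0.6 kcal/mol in eight cases of ten; the barriers themselves move at least twice as far: 1.6 kcal/mol in the median against 0.3 kcal/mol; what is counted is what the change of level does to a pair's gap, not the error of either level.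

The gap of this pair moves by 0.2 kcal/mol, which lies within the 0.6 kcal/mol that covers eight cases of ten; the phenyl member has the lower barrier at B3LYP-D3(BJ)/def2-SVP and at B3LYP-D3(BJ)/def2-TZVP alike: the order holds.

How often such an estimate holds was counted on some computed cases of the class; for further cases it may hold less often.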